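`Cc1nc(Nc2ccc(F)cc2)nc2c1[C:3](=[O:7])CC(C)(C)C2.[IrH+:6]<-1<-2<-3<-4<-5(<-[cH-]6[cH]5[cH]4[cH]3[cH]26)[O:1]CC[NH:4]1C`

What stays the same on both sides of the step is the pyrimidine ring with its methyl group and its fluorophenylamino arm, the fused carbocycle with its pair of methyl groups on a quaternary carbon, and, on the metal, the ring ligand and the carbon chain that joins O1 to N4. Here is the whole change: `Cc1nc(Nc2ccc(F)cc2)nc2c1[C:3](=[O:7])CC(C)(C)C2.[IrH+:6]<-1<-2<-3<-4<-5(<-[cH-]6[cH]5[cH]4[cH]3[cH]26)[O:1]CC[NH:4]1C>>Cc1nc(Nc2ccc(F)cc2)nc2c1[C@H:3]([OH:7])CC(C)(C)C2.[Ir+:6]<-1<-2<-3<-45(<-[cH]6[cH]4[cH-]1[cH]3[cH]26)[N:4](C)CC[O:1]5`.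

You asked what this step actually does. In kind, the step is a transfer of two hydrogens, one from iridium and one from nitrogen, to a carbonyl group. On the left of the drawing, C3 carries O7 as a ketone, Ir6 carries H6 and N4 carries H4. The product side holds a secondary alcohol at C3, and N4 keeps its methyl group and stays on the metal. By the drawing, C3-H6 and O7-H4 form, and Ir6-H6 and N4-H4 break. Geometries and energies were taken from a neural network potential named OrbMol v2.

Now read the metal, where O1 and N4 both sit on Ir6 and a carbon chain links them. The ligands on Ir6 at the start include cyclopentadienyl and an amino alkoxide. The whole is neutral, as the charges drawn on the metal and on its ring cancel. At the start and at the end the two molecules lie together as one complex.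

The drawing still leaves some things open. How do the partners lie against each other? How far along is each hydrogen at the top of the climb? What do the heavy atoms do meanwhile? And what does the step cost?

Take the first question. In the arrangement computed, the aromatic ring on C3 faces the ring ligand of Ir6.

Follow H6 next. In the first minimum Ir6-H6 is 1.59 Å, at the saddle point 1.86 Å. At the saddle point C3-H6 is 1.23 Å, in the second minimum 1.10 Å.

Then follow H4. N4-H4 runs from 1.02 Å in the first minimum to 1.23 Å at the saddle point. In the second minimum O7-H4 stands at 0.96 Å. At the transition state the angle N4-H4-O7 comes to 166°. At the saddle point the hydride lies nearer to carbon than to the metal but still bridges both, and the proton is on the move. The saddle-point length of O7-H4 is left out, as the method fixes it less well.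

Turn now to the heavy atoms. O7-C3 runs from 1.22 Å in the first minimum to 1.33 Å in the transition structure and to 1.42 Å in the second minimum. In the first minimum Ir6-N4 is 2.13 Å, at the transition state 2.08 Å, in the second minimum 1.92 Å. Ir6-O1 reads 2.01 Å at the saddle point, against 2.05 Å in the first minimum and 1.99 Å in the second minimum.

That leaves the cost. OrbMol v2 aims to copy ωB97M-V/def2-TZVPD, and a small network taught at that level on similar steps corrected the electronic energies. Zero-point energy is left out of the electronic energies, while a hydrogen moves in this step. Gas-phase electronic energy is meant, counted from the first minimum. The step faces a 29.5 kcal/mol barrier. A single conformer and arrangement of the partners was followed, and a lower one is not ruled out. The step ends 12.9 kcal/mol above its start, and it has a barrier of 16.6 kcal/mol for the way back. The other steps of the cycle were not calculated.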